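`Brc1ccc([C:6]#[N+:2][S-:8])cc1.CC(C)(C)[C:7]#[CH:3]`

A tert-butyl group sits on C7 of the alkyne, and C3, next to it, bears a single hydrogen. On the other partner, a phenyl ring with a bromine atom in the para position sits on C6, next to N2. The molecule that carries this ring, `Brc1ccc([C:6]#[N+:2][S-:8])cc1`, is a nitrile sulfide: C6 is joined to N2 by a triple bond, N2 bears a formal positive charge, and S8, joined to N2 by a single bond, bears a formal negative charge and has no other neighbour. The other molecule, `CC(C)(C)[C:7]#[CH:3]`, is a terminal alkyne: C7 and C3 are joined by a triple bond, the quaternary carbon of the tert-butyl group is bonded directly to C7, and the hydrogen on C3 marks the open end of the chain. The reaction as drawn is `Brc1ccc([C:6]#[N+:2][S-:8])cc1.CC(C)(C)[C:7]#[CH:3]>>CC(C)(C)[c:7]1[s:8][n:2][c:6](-c2ccc(Br)cc2)[cH:3]1`. C6-C3 forms and joins the carbon of the nitrile sulfide to the hydrogen-bearing carbon of the alkyne. S8-C7 forms in the same step and joins the sulfur end to the carbon that bears the tert-butyl group. C6-N2 drops to a double bond, and C3-C7 drops to a double bond. The product, `CC(C)(C)[c:7]1[cH:3][c:6](-c2ccc(Br)cc2)[n:2][s:8]1`, is an isothiazole, a five-membered ring of three carbons, one nitrogen and one sulfur. In this ring, S8 stands between N2 and C7. The tert-butyl group stays on C7, now a neighbour of S8. The bromophenyl group stays on C6, now a neighbour of N2 and C3. The hydrogen stays on C3, the ring position between C6 and C7. The formal charges drawn on N2 and S8 are absent from the product. A card of this reaction's class is counted over 41 reactions that we have computed ourselves, each with a path that joins its two ends; each is, as drawn, a 1,3-dipolar cycloaddition of a nitrile sulfide to an alkyne; all of them are computed here along the path that bonds the substituted carbon of the alkyne to the sulfur end of the dipole, and pair a nitrile sulfide with a terminal alkyne; of this reaction the same holds, and the card was counted without it. The level is ωB97M-V/def2-TZVP//B3LYP-D3(BJ)/def2-SVP in the gas phase, the energies are electronic, and a barrier counts from the separated molecules. The card's median barrier, 8.4 kcal/mol, serves as the estimate for this reaction; eight of ten of the card's barriers lie between 5.6 kcal/mol and 11.5 kcal/mol. Tried on its own members, each left out in turn, the median of the others misses the calculated barrier by 1.9 kcal/mol on the mean; 44% of these estimates lie within two kcal/mol. This reaction's barrier from the calculation itself is 11.1 kcal/mol. This barrier lies inside the span in which eight of ten of the card's barriers lie. The estimate is 2.7 kcal/mol too low; this miss is larger than the card's mean error, 1.9 kcal/mol. At the saddle point, for C6-C3 the card's middle eight tenths run from 2.16 Å to 2.36 Å; the median of all, 2.24 Å, is the estimate; the calculated length, 2.25 Å, lies 0.01 Å from it; for S8-C7 the card's middle eight tenths run from 2.71 Å to 3.32 Å; the median of all, 2.85 Å, is the estimate; the calculated length, 2.93 Å, lies 0.08 Å from it. Which of the two forming bonds is the longer, the estimate has right: S8-C7. As judged by how far its bonds have changed, the saddle point is early.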